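`C[C:10]1=[C:8](C(F)(F)F)[C:3](=[O:1])[C:5](=[O:4])[O:9]1>>C[C:10]([C:8](C(F)(F)F)=[C:3]=[O:1])=[O:9].[C-:5]#[O+:4]`

`CC(=O)[C:8]1=[C:10](C)[O:9][C:5](=[O:4])[C:3]1=[O:1]>>CC(=O)[C:8]([C:10](C)=[O:9])=[C:3]=[O:1].[C-:5]#[O+:4]`

One class holds both reactions shown: taken from left to right as drawn, either one is a loss of carbon monoxide from a furan-2,3-dione to an alpha-oxoketene.

Common to the trifluoromethyl member and the acetyl member: the left-hand side is a single molecule built on a five-membered ring, and the right-hand side is two molecules, an open-chain alpha-oxoketene plus carbon monoxide. Going round the ring: O9, C5, C3, C8, C10. O1 is the carbonyl oxygen on C3, O4 the carbonyl oxygen on C5, and C10 carries a methyl group. On the right-hand side, C5 and O4 make up the carbon monoxide, while C10, C8 and C3 are the chain of the alpha-oxoketene. O9-C5 and C5-C3 break, and that opens the ring. No pair of atoms is newly joined. O9-C10 rises to a double bond, C3-C8 rises to a double bond, C5-O4 rises to a triple bond, and C8-C10 drops to a single bond. The one group that is changed stands on C8: trifluoromethyl in the trifluoromethyl member, acetyl in the acetyl member. On both sides it sits directly on C8, an atom whose bonds change, with C3 and C10 as the neighbouring chain atoms. In the acetyl member's alpha-oxoketene, C10 with O9 and its methyl group is drawn as a second acetyl group on C8.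

Neither the kind of energy nor the level changes: each number is an electronic reaction energy at B3LYP-D3(BJ)/def2-SVP; which member has the lower, that is the more negative, reaction energy is said only for differences above 1.0 kcal/mol; in the solvent model no structure is relaxed again: reactants and products stand as optimised in the gas phase; either member's reaction energy is a difference between the separate, relaxed molecules of the two sides: right-hand side less left-hand side.

For the reaction energy in the gas phase the calculation returns 21.5 kcal/mol for the trifluoromethyl member and 22.7 kcal/mol for the acetyl member; the trifluoromethyl member's reaction energy is the lower of the two, by 1.2 kcal/mol.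

The trifluoromethyl member's reaction energy in a conductor-like polarizable continuum model of acetonitrile amounts to 24.5 kcal/mol, the acetyl member's to 23.5 kcal/mol: too close to call, the difference being 1.0 kcal/mol.

The difference, the acetyl member's reaction energy less the trifluoromethyl member's, is itself a reaction energy: that of a formal exchange, the acetyl member's reaction run forwards and the trifluoromethyl member's run backwards.

As the medium changes, the trifluoromethyl member's reaction energy shifts by +3.0 kcal/mol, the acetyl member's by +0.8 kcal/mol; that takes the difference from +1.2 kcal/mol to -1.0 kcal/mol: a change of 2.2 kcal/mol.

In this class, where 341 pairs of 235 reactions are counted, the median sizes are 1.7 kcal/mol for the shift of a reaction energy and 0.4 kcal/mol for the change of a difference; in eight pairs out of ten the change stays at 1.0 kcal/mol or less; a lower member is named in the gas phase in 196 pairs; in the conductor-like model of acetonitrile that member stays lower in 185, gives way in 1, and the call is too close in 10; that count includes this pair.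

If the pair is a new one of this class, the difference in the gas phase serves as the estimate in the conductor-like model of acetonitrile, to within 1.0 kcal/mol eight times out of ten; of the 196 ranked pairs the ranking survives in 185; single reaction energies are shifted at least twice as much, 1.7 kcal/mol against 0.4 kcal/mol in the median; the accuracy of the continuum model is not what these counts test.

Carried over unchanged, this pair's difference would be off by 2.2 kcal/mol, outside the 1.0 kcal/mol allowed; and a ranking is possible in the gas phase (the trifluoromethyl member lower) but not in the conductor-like model of acetonitrile.

How often such an estimate holds was counted on some computed cases of the class; for further cases it may hold less often.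

For steps of this kind the more reliable ωB97M-V/def2-TZVP puts the gas-phase reaction energy about 8 kcal/mol lower than B3LYP-D3(BJ)/def2-SVP does.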